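Start with what is drawn. The diene `[CH2:3]=[CH:5][C:7](=[CH2:6])OC(C)=O` carries an acetoxy group on C7, an inner carbon of the chain C6, C7, C5, C3, and both of its ends are plain methylene groups. The alkene `[CH2:1]=[CH:4]C(N)=O` carries a primary amide group on C4, while C1 is an unsubstituted methylene end. C3-C4 forms and C6-C1 forms, so a ring closes. C5-C7 rises to a double bond, while C3-C5, C6-C7 and C1-C4 drop to single bonds. The outcome is the cyclohexene `CC(=O)OC1=CC[C@H](C(N)=O)CC1`. At the saddle point the reacting atoms form a ring of six atoms, endo, with the amide carbonyl s-cis to the C1-C4 double bond.

The forecaster reasoned that the ester oxygen on C7 pushes electron density into the diene. It reasoned that the amide carbonyl on C4 pulls density out of the alkene. The two partners should then complement each other, and the barrier was expected to sit below that of the unsubstituted parent pair. The forecaster argued that nothing breaks (true only of the σ bonds, as π bonds are in fact lost) while new carbon-carbon single bonds are made, so the ring closure should release a great deal of energy.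

Before any energy, the convention: the level is ωB97M-V/def2-TZVP//B3LYP-D3(BJ)/def2-SVP in the gas phase and the energies are given in electronic energy, unless something else is named; a barrier is counted from the separated molecules. For the climb the calculation finds a barrier of 16.3 kcal/mol in electronic energy above the separated molecules at ωB97M-V/def2-TZVP//B3LYP-D3(BJ)/def2-SVP in the gas phase. The blind forecast of 18.5 kcal/mol for the barrier in electronic energy above the separated molecules at ωB97M-V/def2-TZVP//B3LYP-D3(BJ)/def2-SVP in the gas phase came out 2.2 kcal/mol too high. Across the whole step there is a reaction energy in electronic energy between the separate, relaxed molecules of the two sides at ωB97M-V/def2-TZVP//B3LYP-D3(BJ)/def2-SVP in the gas phase that comes to -51.9 kcal/mol. On that count, the blind forecast of -39.0 kcal/mol for the reaction energy in electronic energy between the separate, relaxed molecules of the two sides at ωB97M-V/def2-TZVP//B3LYP-D3(BJ)/def2-SVP in the gas phase came out 12.9 kcal/mol too high.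

Now the kinds of energy, one after another. Zero-point energy is the vibrational energy that a molecule keeps even in its lowest state. As for its effect, going from electronic energy to electronic energy with zero-point energy at B3LYP-D3(BJ)/def2-SVP in the gas phase raises the barrier, counted from the separated molecules, by 1.9 kcal/mol. Next, going from electronic energy to enthalpy at B3LYP-D3(BJ)/def2-SVP in the gas phase moves the barrier, counted from the separated molecules, by 0.9 kcal/mol, which counts as about the same. The harmonic free energy at the molar standard state comes out as a barrier of 30.6 kcal/mol in free energy (harmonic, 1 M) above the separated molecules at ωB97M-V/def2-TZVP//B3LYP-D3(BJ)/def2-SVP in the gas phase. With the low modes treated after Grimme, the same saddle point shows a barrier of 30.8 kcal/mol in free energy (low modes after Grimme, 1 M) above the separated molecules at ωB97M-V/def2-TZVP//B3LYP-D3(BJ)/def2-SVP in the gas phase.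

Then the starting point of the count. The two partners can meet in a complex, and from there the computed value is a barrier of 21.3 kcal/mol in electronic energy above the complex of the two partners at ωB97M-V/def2-TZVP//B3LYP-D3(BJ)/def2-SVP in the gas phase. At the level of the geometry, counted from the complex of the two partners the barrier in electronic energy at B3LYP-D3(BJ)/def2-SVP in the gas phase is 6.9 kcal/mol higher than counted from the separated molecules. Keep basis-set superposition in mind: with a double-zeta basis, partners that sit close use each other's basis functions, so the complex and the saddle point both come out a few kcal/mol too low relative to the separated molecules.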